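`O=[C:6]1[CH2:3][CH:4]=[CH:9][C@H:8](Cc2ccccc2)[O:7]1`

A: One group changes: the group on C8 is benzyl in `O=C1CC=C[C@H](Cc2ccccc2)O1` and cyclopentyl in `O=C1CC=C[C@H](C2CCCC2)O1`. The benzyl group reaches the ring through a methylene that carries a phenyl ring. The cyclopentyl group is attached through a carbon of its own saturated five-membered ring.

B: And the rest of the two reactants?

A: Identical: both are six-membered rings with the same ester link and the same ring double bond. The step in the benzyl member is `O=[C:6]1[CH2:3][CH:4]=[CH:9][C@H:8](Cc2ccccc2)[O:7]1>>O=[C:6]=[O:7].c1ccc(C/[CH:8]=[CH:9]\[CH:4]=[CH2:3])cc1`. Carbon dioxide leaves and a diene stays behind.

B: Which bonds have to change?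

A: C3-C6 breaks and C8-O7 breaks. C3-C4 rises to a double bond, C9-C8 rises to a double bond, O7-C6 rises to a double bond, and C4-C9 drops to a single bond.

B: Then the group stands on an atom that gives up a bond, C8. What does the exchange do to the barrier? Which of the two breaking bonds has come further in each member? Where does each step end?

A: Take the barrier. Energies are given in electronic energy at ωB97M-V/def2-TZVP//B3LYP-D3(BJ)/def2-SVP in the gas phase, unless something else is named, and a barrier is counted from the reactant at its lowest located minimum. In the calculation, from the cyclopentyl member to the benzyl member the barrier in electronic energy above the reactant at its lowest located minimum at ωB97M-V/def2-TZVP//B3LYP-D3(BJ)/def2-SVP in the gas phase goes up by 2.9 kcal/mol, from 49.7 kcal/mol to 52.6 kcal/mol.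

B: Now the transition states. The group is on C8, and the bond to ask about is C8-O7, set against C3-C6. How do they stand in the benzyl member?

A: The bond orders are of Wiberg's kind, in the IAO basis and the charges are IAO charges, at B3LYP-D3(BJ)/def2-SVP. For the benzyl case, C8-O7 is further along than C3-C6 at the transition state of the benzyl member.

B: And with the cyclopentyl group in its place?

A: Here, at the transition state of the cyclopentyl member, C8-O7 is further along than C3-C6. As for the position along the path, the transition state is central in both members.

B: What of the mean progress of the two breaking bonds, the charges on the four atoms C3, C8, O7 and C6, and how evenly the bonds change?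

A: The two members are about the same in the mean share of their change in bond order that the two breaking bonds have made, the charge on C3, the charge on C8, the charge on O7, the charge on C6 and the synchronicity, all at the transition state.

B: Where does each step end, once carbon dioxide and the diene have parted?

A: At the end of the step, the reaction energy in electronic energy between the separate, relaxed molecules of the two sides at ωB97M-V/def2-TZVP//B3LYP-D3(BJ)/def2-SVP in the gas phase for the benzyl member, 7.2 kcal/mol, is higher than that for the cyclopentyl member, 4.9 kcal/mol.

B: And the two barriers from the method that produced the geometries?

A: There, the barrier in electronic energy above the reactant at its lowest located minimum at B3LYP-D3(BJ)/def2-SVP in the gas phase for the benzyl member, 46.2 kcal/mol, is higher than that for the cyclopentyl member, 43.4 kcal/mol.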